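`N[c:8]1[nH][cH:9][cH:5][cH:1]1`

Let us put the bonds on the whiteboard. C8-C9 forms, and it is the only new bond of the step. Around it, C8-C1 drops to a single bond, C1-C5 rises to a double bond, and C9-C5 drops to a single bond. We start from `N[c:8]1[nH][cH:9][cH:5][cH:1]1`, a five-membered ring in which C8 carries the amino group and the ring nitrogen joins C8 to C9. We end at `N[C:8]12N[CH:9]1[CH:5]=[CH:1]2`, where C8 and C9 are bonded directly, so the nitrogen now bridges two carbons that are themselves joined, and the remaining carbons C1 and C5 close a four-membered ring with them. At the saddle point the reacting atoms C8 and C9 form a ring of three atoms with the bridging nitrogen.

We locate that saddle point, and the minima on both sides of it, at B3LYP-D3(BJ)/def2-SVP in the gas phase. Every other level we look at is a single point on those same structures. That leaves us with questions for the board. How does the barrier respond when we take the dispersion term away? What happens to it when we go to ωB97M-V/def2-TZVP? And how high is the climb in each case?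

Here we fix our convention: what follows is electronic energy at B3LYP-D3(BJ)/def2-SVP in the gas phase wherever nothing else is named, with each barrier counted from the minimum at the reactant end of the path.

We take the shifts before the heights. For the dispersion term, the finding is that at B3LYP-D3(BJ)/def2-SVP, in electronic energy, the D3(BJ) dispersion term moves the barrier, counted from the minimum at the reactant end of the path, by 0.3 kcal/mol, which counts as about the same. Then the other level: set against B3LYP-D3(BJ)/def2-SVP, ωB97M-V/def2-TZVP//B3LYP-D3(BJ)/def2-SVP lowers the barrier, counted from the minimum at the reactant end of the path, by 2.7 kcal/mol, both in electronic energy in the gas phase.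

Now the barriers themselves, in the same order of levels. On its own geometries the calculation gives a barrier of 98.7 kcal/mol in electronic energy above the minimum at the reactant end of the path at B3LYP-D3(BJ)/def2-SVP in the gas phase. With the dispersion term left out we get a barrier of 98.5 kcal/mol in electronic energy above the minimum at the reactant end of the path at B3LYP/def2-SVP//B3LYP-D3(BJ)/def2-SVP in the gas phase. The third entry on the board is a barrier of 96.0 kcal/mol in electronic energy above the minimum at the reactant end of the path at ωB97M-V/def2-TZVP//B3LYP-D3(BJ)/def2-SVP in the gas phase.

The reaction energies get their own corner of the board. Between the two minima we find an 82.8 kcal/mol reaction energy in electronic energy between the minima at the two ends of the path at B3LYP-D3(BJ)/def2-SVP in the gas phase. Next to it we write an 82.4 kcal/mol reaction energy in electronic energy between the minima at the two ends of the path at B3LYP/def2-SVP//B3LYP-D3(BJ)/def2-SVP in the gas phase. The final single point yields a 76.2 kcal/mol reaction energy in electronic energy between the minima at the two ends of the path at ωB97M-V/def2-TZVP//B3LYP-D3(BJ)/def2-SVP in the gas phase.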